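`CO[C:1](=[S:5])[O:8][c:4]1ccc(Oc2ccccc2)cc1`

C1 carries three groups as drawn: a methoxy group, a doubly bonded sulfur S5 and the oxygen O8. O8 links C1 to C4, a ring carbon of an aryl group, and that ring holds a phenoxy group para to C4.

The drawing of the step is `CO[C:1](=[S:5])[O:8][c:4]1ccc(Oc2ccccc2)cc1>>CO[C:1]([S:5][c:4]1ccc(Oc2ccccc2)cc1)=[O:8]`.

C4-S5 forms and C4-O8 breaks. C1-S5 drops to a single bond, and O8-C1 rises to a double bond. The methoxy group stays on C1 on both sides, and the phenoxy group stays on its ring. O8 and S5 both remain bound to C1, and the aryl group moves between them.

The step drawn here, read from left to right, is a 1,3 shift of an aryl group from oxygen to sulfur in O-aryl thiono compounds.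

How high is the saddle point on the way from one end to the other? From which point is that height counted? And what becomes of the number when the level of theory changes? Each question has its own paragraph below, starting with the height.

Unless something else is named, barriers are counted from the reactant at its lowest located minimum and given in electronic energy, in the gas phase, at ωB97M-V/def2-TZVP//B3LYP-D3(BJ)/def2-SVP. For this step, the calculation arrives at a barrier that comes to 46.2 kcal/mol above the reactant at its lowest located minimum, in electronic energy at ωB97M-V/def2-TZVP//B3LYP-D3(BJ)/def2-SVP in the gas phase.

Now the starting point of the count. The minimum at the reactant end of the path is a starting point of its own. The same saddle point has a barrier that comes to 42.7 kcal/mol above the minimum at the reactant end of the path, in electronic energy at ωB97M-V/def2-TZVP//B3LYP-D3(BJ)/def2-SVP in the gas phase.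

What do other levels make of the same geometries? Here is the comparison across all of them: the barrier in electronic energy above the reactant at its lowest located minimum in the gas phase, always with the saddle point and the minima on both sides as optimised at B3LYP-D3(BJ)/def2-SVP, comes to 44.7 kcal/mol at B3LYP-D3(BJ)/def2-SVP, 43.8 kcal/mol at B3LYP/6-31G(d), 43.6 kcal/mol at PBE0-D3(BJ)/def2-TZVP, 46.7 kcal/mol at ωB97X-D/def2-TZVP and 46.2 kcal/mol at ωB97M-V/def2-TZVP.

How far does each level stand from the one that produced the geometries? Take the smaller basis set with the same functional family first: from B3LYP-D3(BJ)/def2-SVP to B3LYP/6-31G(d)//B3LYP-D3(BJ)/def2-SVP the barrier, counted from the reactant at its lowest located minimum, moves by 0.9 kcal/mol: the two values count as about the same (this shift includes the effect of dropping the dispersion correction); both barriers are in electronic energy in the gas phase. And the next level along? Here, from B3LYP-D3(BJ)/def2-SVP to PBE0-D3(BJ)/def2-TZVP//B3LYP-D3(BJ)/def2-SVP the barrier, counted from the reactant at its lowest located minimum, falls by 1.1 kcal/mol; both barriers are in electronic energy in the gas phase. And the one after that? In this case, from B3LYP-D3(BJ)/def2-SVP to ωB97X-D/def2-TZVP//B3LYP-D3(BJ)/def2-SVP the barrier, counted from the reactant at its lowest located minimum, rises by 2.0 kcal/mol; both barriers are in electronic energy in the gas phase.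

Where does the step lead?

The step has a reaction energy of -16.9 kcal/mol between the minima at the two ends of the path, in electronic energy at B3LYP-D3(BJ)/def2-SVP in the gas phase.

The calculation also has a reaction energy of -19.0 kcal/mol between the minima at the two ends of the path, in electronic energy at ωB97M-V/def2-TZVP//B3LYP-D3(BJ)/def2-SVP in the gas phase.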